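The question is how high the barrier of the step `[H]/[N:1]=[CH:4]/[N:2](N)[C:6]#N>>N#[C:6][NH:1]/[CH:4]=[N:2]/N` is, and how far that number differs from level to level.

Begin with the structures. In the reactant, N2 carries three groups: an amino group, the cyano group through its carbon C6, and C4. C4 bears one hydrogen and a double bond to N1, and N1 bears a hydrogen of its own. In the product the cyano group sits on N1, which keeps its hydrogen, while N2 keeps its amino group. Side by side, the two structures say what has to change: N1-C6 forms and N2-C6 breaks, C4-N1 drops to a single bond, and N2-C4 rises to a double bond. So the cyano group changes its nitrogen, from N2 to N1. At the saddle point the reacting atoms form a ring of four atoms.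

The saddle point and the minima on both sides were optimised at B3LYP-D3(BJ)/def2-SVP, and B3LYP/def2-SVP and ωB97M-V/def2-TZVP are single points on those geometries. Two things are open. What does each change of level do to the barrier? And what values do the barrier and the reaction energy take at each level?

For the energies, the level is B3LYP-D3(BJ)/def2-SVP in the gas phase and the energies are given in electronic energy, unless something else is named; a barrier is counted from the minimum at the reactant end of the path.

The first change of level keeps the basis set: going from B3LYP-D3(BJ)/def2-SVP to B3LYP/def2-SVP//B3LYP-D3(BJ)/def2-SVP, in electronic energy in the gas phase, moves the barrier, counted from the minimum at the reactant end of the path, by 0.2 kcal/mol, which counts as about the same. The second brings another functional and another basis set: going from B3LYP-D3(BJ)/def2-SVP to ωB97M-V/def2-TZVP//B3LYP-D3(BJ)/def2-SVP, in electronic energy in the gas phase, moves the barrier, counted from the minimum at the reactant end of the path, by 0.4 kcal/mol, which counts as about the same.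

For the height of the saddle point itself, the barrier in electronic energy above the minimum at the reactant end of the path in the gas phase, always with the saddle point and the minima on both sides as optimised at B3LYP-D3(BJ)/def2-SVP, comes to 43.8 kcal/mol at B3LYP-D3(BJ)/def2-SVP, 43.6 kcal/mol at B3LYP/def2-SVP and 44.2 kcal/mol at ωB97M-V/def2-TZVP.

At the two ends of the path stand `[H]/[N:1]=[CH:4]/[N:2](N)[C:6]#N`, with the cyano group on N2, and `N#[C:6][NH:1]/[CH:4]=[N:2]/N`, with the cyano group on N1. The calculation arrives at a -2.5 kcal/mol reaction energy in electronic energy between the minima at the two ends of the path at B3LYP-D3(BJ)/def2-SVP in the gas phase. Next comes a -3.1 kcal/mol reaction energy in electronic energy between the minima at the two ends of the path at B3LYP/def2-SVP//B3LYP-D3(BJ)/def2-SVP in the gas phase. The step closes with a -0.7 kcal/mol reaction energy in electronic energy between the minima at the two ends of the path at ωB97M-V/def2-TZVP//B3LYP-D3(BJ)/def2-SVP in the gas phase.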